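Take the bonds that have to be made and broken in this step: `COC(=O)[N:4]=[N+:3]=[N-:9].C=CCN1C(=O)[CH:8]=[CH:6]C1=O>>C=CCN1C(=O)[C@H:8]2[N:4](C(=O)OC)[N:3]=[N:9][C@H:6]2C1=O`. N4-C8 forms and N9-C6 forms. No atom leaves, and nothing is drawn as breaking outright. Now look at the double bonds: C8-C6 drops to a single bond, and N4-N3 drops to a single bond.

Where do you find these atoms? N4 is the azide nitrogen that carries the ester group, N3 is the middle nitrogen and N9 the terminal one. C8 and C6 are the two alkene carbons of the five-membered ring, each joined to a carbonyl carbon. That ring bears the allyl group on its nitrogen, and the double bond of the allyl group stays untouched. What do you get? The product carries a new five-membered ring, made of N4, N3, N9, C6 and C8, fused to the old ring along C8-C6.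

The step drawn here, read from left to right, is a 1,3-dipolar cycloaddition of an azide to an alkene.

Two questions are open. How high is the barrier of this step? And how far does that figure move when the same structures go to other levels of theory, or into a solvent model?

For the height of the saddle point, take the setting, unless another is named: electronic energy, ωB97M-V/def2-TZVP//B3LYP-D3(BJ)/def2-SVP, the gas phase, with a barrier measured from the separated molecules. How high is it, then? The calculation arrives at a barrier that comes to 18.3 kcal/mol in electronic energy above the separated molecules at ωB97M-V/def2-TZVP//B3LYP-D3(BJ)/def2-SVP in the gas phase.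

Now keep the structures and swap the energy method. Side by side, the barrier in electronic energy above the separated molecules in the gas phase, always with the saddle point and the minima on both sides as optimised at B3LYP-D3(BJ)/def2-SVP, comes to 10.6 kcal/mol at B3LYP-D3(BJ)/def2-SVP, 18.8 kcal/mol at B3LYP/6-31G(d), 18.0 kcal/mol at ωB97X-D/6-311+G(d,p), 15.3 kcal/mol at ωB97X-D/def2-SVP and 18.3 kcal/mol at ωB97M-V/def2-TZVP.

You can also hold these figures against the method that optimised the structures. Begin with this comparison: from B3LYP-D3(BJ)/def2-SVP to B3LYP/6-31G(d)//B3LYP-D3(BJ)/def2-SVP the barrier, counted from the separated molecules, rises by 8.2 kcal/mol; both barriers are in electronic energy in the gas phase. Next, from B3LYP-D3(BJ)/def2-SVP to ωB97X-D/def2-SVP//B3LYP-D3(BJ)/def2-SVP the barrier, counted from the separated molecules, rises by 4.7 kcal/mol; both barriers are in electronic energy in the gas phase. A third comparison completes the set: from B3LYP-D3(BJ)/def2-SVP to ωB97X-D/6-311+G(d,p)//B3LYP-D3(BJ)/def2-SVP the barrier, counted from the separated molecules, rises by 7.4 kcal/mol; both barriers are in electronic energy in the gas phase.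

What about the medium? Four solvent shifts remain. The barrier, counted from the separated molecules, rises by 2.6 kcal/mol on the way from the gas phase into a conductor-like polarizable continuum model of acetonitrile, at B3LYP-D3(BJ)/def2-SVP, in electronic energy. Beside it, the barrier, counted from the separated molecules, rises by 1.5 kcal/mol on the way from the gas phase into the SMD (solvation model based on density) continuum model of acetonitrile, at B3LYP-D3(BJ)/def2-SVP, in electronic energy. In the other solvent, the barrier, counted from the separated molecules, rises by 1.5 kcal/mol on the way from the gas phase into a conductor-like polarizable continuum model of toluene, at B3LYP-D3(BJ)/def2-SVP, in electronic energy. Finally, the barrier, counted from the separated molecules, moves by 0.7 kcal/mol on the way from the gas phase into the SMD (solvation model based on density) continuum model of toluene, at B3LYP-D3(BJ)/def2-SVP, in electronic energy: the two values count as about the same.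

Where does the step lead? The path shows a reaction energy of -14.7 kcal/mol in electronic energy between the minima at the two ends of the path at B3LYP-D3(BJ)/def2-SVP in the gas phase. The step delivers a reaction energy of -18.3 kcal/mol in electronic energy between the minima at the two ends of the path at ωB97M-V/def2-TZVP//B3LYP-D3(BJ)/def2-SVP in the gas phase.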